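The question is how high the barrier of the following step lies and what its transition state looks like: `CC(=O)/[CH:1]=[N+:5](\C)[CH2-:3].CC(C)[C:7]#[CH:9]>>CC(=O)[C@H:1]1[N:5](C)[CH2:3][CH:9]=[C:7]1C(C)C`. A forecaster saw the structures, the bonds that change, the level and the medium, and saw no number of the calculation. As drawn, from left to right, this step is a 1,3-dipolar cycloaddition of an azomethine ylide to an alkyne. Partner A is `[CH2-:3]/[N+:5](C)=[CH:1]/C(C)=O`, which bears C1, C3 and N5, and partner B is `[CH:9]#[C:7]C(C)C`, which bears C7 and C9. In partner A, C1 carries the acetyl group and one hydrogen, N5 carries a methyl group and the formal positive charge, and C3 is a methylene end with the formal negative charge. In partner B, C9 is the terminal alkyne carbon with its hydrogen, and C7 carries the isopropyl group. Two bonds form, C1-C7 and C3-C9. The product as drawn holds a five-membered ring with one nitrogen and one carbon-carbon double bond, and its acetyl and isopropyl groups stand on neighbouring ring carbons.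

The forecaster reasoned that the acetyl group should stabilise the ylide somewhat. It thought that the alkyne should be an unactivated partner with only its isopropyl group. The forecaster argued that the high-energy dipole should make the addition easy. It reasoned that the acetyl stabilisation and the plain alkyne should raise the cost above that of the most reactive pairings.

For the two contacts, the forecaster thought that the bare methylene C3 should be the more nucleophilic end. It expected C3 to meet the terminal carbon C9 at the shorter contact. The forecaster argued that the acetyl group should deactivate C1, and that the branched group on C7 should keep those two atoms apart. It expected C1-C7 to be the longer contact for these reasons. The forecaster expected a strongly exothermic step from a high-energy ylide, and it concluded that the transition state should be early.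

Now to the calculation. The setting, unless another is named: electronic energy with zero-point energy, ωB97M-V/def2-TZVP//B3LYP-D3(BJ)/def2-SVP, the gas phase, with a barrier measured from the separated molecules. In the calculation, the path runs in one stage. The whole step comes out with a reaction energy of -71.5 kcal/mol at ωB97M-V/def2-TZVP//B3LYP-D3(BJ)/def2-SVP in the gas phase, in electronic energy with zero-point energy, between the separate, relaxed molecules of the two sides. The climb to the saddle point comes out as a barrier of 6.1 kcal/mol at ωB97M-V/def2-TZVP//B3LYP-D3(BJ)/def2-SVP in the gas phase, in electronic energy with zero-point energy, above the separated molecules. The blind forecast of 15.0 kcal/mol for the barrier in electronic energy with zero-point energy above the separated molecules at ωB97M-V/def2-TZVP//B3LYP-D3(BJ)/def2-SVP in the gas phase was 8.9 kcal/mol too high.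

What does that climb consist of? Bending each partner into its saddle-point shape has a price: the electronic distortion energy of partner A at B3LYP-D3(BJ)/def2-SVP in the gas phase, 7.9 kcal/mol, is smaller than that of partner B, 9.3 kcal/mol. Between the partners the computed energy term is an electronic interaction energy of -16.0 kcal/mol between the two distorted partners at the transition state at B3LYP-D3(BJ)/def2-SVP in the gas phase. On the frontier orbitals, the gap from the HOMO of partner A to the LUMO of partner B at B3LYP-D3(BJ)/def2-SVP, 6.3 eV, is larger than the gap from the HOMO of partner B to the LUMO of partner A at B3LYP-D3(BJ)/def2-SVP, 5.8 eV.

Next come the contacts themselves. The optimised transition state has the acetyl carbonyl group s-cis to the reacting C1-N5 double bond, and it has C1-C7 measuring 2.59 Å at the transition state. The forecast of 2.55 Å for C1-C7 was 0.04 Å too short, which counts as a hit. The second forming bond has C3-C9 measuring 2.24 Å. The forecast of 2.25 Å for C3-C9 was 0.01 Å too long, which counts as a hit. For scale, the path ends with C1-C7 measuring 1.55 Å at the product end of the path and C3-C9 measuring 1.51 Å.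

How far have the electrons moved at the saddle point? By bond order is meant the Wiberg bond order in the IAO basis, by charge the IAO charge, at B3LYP-D3(BJ)/def2-SVP. The forming bonds carry a bond order of 0.19 for C1-C7 at the transition state and a bond order of 0.31 for C3-C9. Two neighbouring bonds carry a bond order of 2.57 for C7-C9 and a bond order of 1.38 for C3-N5. Between the partners, partner A has given up 0.07 e of charge at the transition state, and partner B has taken up 0.07 e of charge at the transition state. Along the path, C1-C7 has made 20% of its change in bond order at the transition state, and C3-C9 has made 30% of its change in bond order. On average the two forming bonds stand at 25% of their change in bond order. The blind forecast that the transition state would be early holds: this is an early transition state.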